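How much does it cost to close this ring? I write the step down: `c1(Cl)cc(C(n2ccc3c2nccc3)=O)c[c:9]c1OC[CH:3]=[CH2:6]>>c1(C(=O)n2ccc3c2nccc3)cc(Cl)c2[c:9]([C@@H:3]([CH2:6])CO2)c1`. As drawn, the step is an attack of an aryl radical on an allyl group that closes a five-membered ring.

I read the left side. C9 is a ring carbon with no hydrogen, and it carries the radical. The ring carbon beside it holds the oxygen. That oxygen is joined through a methylene group to C3. C3 is double-bonded to C6, the methylene end of the allyl group. Chlorine stands on the other neighbour of the oxygen-bearing carbon. The carbonyl group stands on the ring carbon two bonds from C9, and its carbon is bonded to a nitrogen of a fused pair of rings.

Now the right side. One bond forms: C3-C9. No bond breaks. C6-C3 becomes single, and C6 carries the radical. That is my bond count, and I commit to it.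

Two questions come from this. How far apart are C3 and C9 at the saddle point? How long is C6-C3 there? I take the geometry next. The computation gives C3-C9 at 2.32 Å in the transition structure and a C6-C3 distance of 1.34 Å at the transition state. I set the other two structures beside these. The computed reactant gives a C6-C3 length of 1.32 Å in the path's first minimum. For the closed ring I read a C3-C9 distance of 1.52 Å at the path's end and a C6-C3 distance of 1.49 Å at the product end.

Now the energies: the scale is gas-phase electronic energy, from the reactant-side minimum. The source of the coordinates and energies is a neural network potential, OrbMol v2. How high is the barrier? The closure faces a 3.9 kcal/mol barrier. And where does the step finish? The ring closure comes with a reaction energy of -34.0 kcal/mol, between the two end minima. The path started from a single starting conformer. The potential imitates ωB97M-V with def2-TZVPD.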